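Three bonds make or break in `[C-:2]#[O+:9].[H]/N=[C:5](\C(=O)O)[CH:7](C)C>>[H]/N=[C:5](\C(=O)O)[C:2](=[O:9])[CH:7](C)C`: C7-C2 forms, C2-C5 forms and C7-C5 breaks. As drawn, carbon monoxide slips between the imine carbon and the isopropyl carbon of an imino acid, and the product carries a ketone next to the imine. To name the two molecules, partner A is `[C-:2]#[O+:9]`, which bears C2 and O9, and partner B is `[H]/N=[C:5](\C(=O)O)[CH:7](C)C`, which bears C5 and C7. Along the computed path, the reactant end of the path is one complex in which the two partners lie side by side.

The Wiberg bond orders (IAO basis, at B3LYP-D3(BJ)/def2-SVP) of the bonds that change, each at the reactant end of the path, at the transition state and at the product end: C7-C2 0.00, 0.23, 0.97; C2-C5 0.00, 1.06, 0.93; C7-C5 0.98, 0.34, 0.01; C2-O9 2.52, 2.19, 1.89.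

C2 is the carbon of carbon monoxide, C5 the imine carbon that also holds the carboxylic acid group, and C7 the isopropyl carbon; among the bonds that form or break the one furthest along at the transition state is C2-C5, which forms, at 114% of its change in bond order; the one least far along is C7-C2, which forms, at 23%. In the mode that belongs to the single imaginary frequency of 457i cm-1 at the transition state, C7-C5 has the largest share of the stretching of the three forming and breaking bonds: 78%. The bond C7-C5 lies inside partner B, and to reach its shape at the transition state partner B needs 64.7 kcal/mol of electronic energy and partner A 0.5 kcal/mol at B3LYP-D3(BJ)/def2-SVP in the gas phase: the larger part of the distortion is partner B's. Between the carbon monoxide and the imino acid the calculation finds an electronic interaction energy of -1.6 kcal/mol between the two distorted partners at the transition state at B3LYP-D3(BJ)/def2-SVP in the gas phase.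

Again reactant end, transition state, product end of the path: the labelled atoms' IAO charges, at B3LYP-D3(BJ)/def2-SVP, in e: O9 -0.17, -0.19, -0.37; C2 0.17, 0.44, 0.38; C7 -0.10, -0.07, -0.13; C5 0.12, 0.05, 0.08.

C2 sits between O9 and the two carbons it is joining, and the largest shift toward positive charge among the labelled atoms on the way to the transition state is C2's: 0.27 e. Added up over the changing bonds that end at one atom, the Wiberg orders at the reactant end of the path, at the transition state and at the product end come to: C2 (C7-C2, C2-C5 and C2-O9): 2.52, 3.48, 3.79, at the transition state neither lowest nor highest by as much as 0.10. For putting the carbonyl carbon C2 into the imino acid the computed price is a 75.0 kcal/mol barrier in electronic energy above the separated molecules at ωB97M-V/def2-TZVP//B3LYP-D3(BJ)/def2-SVP in the gas phase.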